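`CC(C)(C)/[CH:4]=[CH:8]/[CH2:9][N:6]=[N+:3]=[N-:5]>>CC(C)(C)[C@@H:4]([CH:8]=[CH2:9])[N:5]=[N+:3]=[N-:6]`

`C[Si](C)(C)O/[CH:4]=[CH:8]/[CH2:9][N:6]=[N+:3]=[N-:5]>>C[Si](C)(C)O[C@@H:4]([CH:8]=[CH2:9])[N:5]=[N+:3]=[N-:6]`

The two reactions drawn here belong to one class: read from left to right, each is a [3,3]-sigmatropic shift of an allylic azide (Winstein rearrangement).

Both reactions share one reacting frame: a chain of three carbons, C4, C8 and C9, with a double bond between C4 and C8, and an azide group of three nitrogens in a row, N6, N3 and N5, attached to C9 through N6. In the tert-butyl member and the trimethylsiloxy member alike, a new bond forms between the terminal nitrogen N5 and C4, and the N6-C9 bond breaks. C8-C4 drops to a single bond and C9-C8 rises to a double bond. The one group that is changed stands on C4: a tert-butyl group, bonded through its central carbon, in the tert-butyl member, and a trimethylsiloxy group, bonded through its oxygen, in the trimethylsiloxy member. C4 is an atom that gains a bond, so the changed group sits directly on a reacting atom; C9, at the other end of the chain, carries only hydrogens. Each product is again an allylic azide, now attached through N5, with N6 as the free terminal nitrogen. Its C4 is a stereocentre bearing hydrogen, the azide, the changed group and a vinyl group made up of C8 and C9.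

No lower barrier is named where the two lie within 1.0 kcal/mol; one set of geometries, from the gas phase, serves both media; both members' barriers are counted from the reactant at its lowest located minimum; electronic energy and the level B3LYP-D3(BJ)/def2-SVP apply to every barrier here.

The tert-butyl member's barrier stands at 23.5 kcal/mol and the trimethylsiloxy member's at 21.0 kcal/mol in the gas phase; between the two lies a gap of 2.5 kcal/mol, the trimethylsiloxy member being the lower.

The tert-butyl member comes to a barrier of 22.0 kcal/mol in a conductor-like polarizable continuum model of acetonitrile, the trimethylsiloxy member to one of 18.2 kcal/mol; the gap is 3.8 kcal/mol, and the lower barrier is the trimethylsiloxy member's.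

With the change of medium the tert-butyl member's barrier moves by -1.5 kcal/mol and the trimethylsiloxy member's by -2.8 kcal/mol; the trimethylsiloxy member's barrier less the tert-butyl member's makes a gap of -2.5 kcal/mol before the change and of -3.8 kcal/mol after, a move of 1.3 kcal/mol.

Taking the counted pairs of the class together, 106 pairs of 82 reactions, the sizes of the moves have these medians: 1.6 kcal/mol for a barrier, 1.3 kcal/mol for a gap; for eight of ten gaps the move is 1.9 kcal/mol or less; 92 of the pairs have a gap that is called in the gas phase: in the conductor-like model of acetonitrile the order is kept in 88 of these, turned round in none and too close to call in 4; this pair is among those counted.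

Turning to a further pair of the class, carry the gap over from the gas phase to the conductor-like model of acetonitrile unchanged and allow 1.9 kcal/mol, which covers eight cases of ten; the barriers themselves move somewhat further: 1.6 kcal/mol in the median against 1.3 kcal/mol, less than twice as far; how true the continuum model is lies outside these numbers.

The gap of this pair moves by 1.3 kcal/mol, which lies within the 1.9 kcal/mol that covers eight cases of ten; the trimethylsiloxy member has the lower barrier in the gas phase and in the conductor-like model of acetonitrile alike: the order holds.

How often such an estimate holds was counted on some computed cases of the class; for further cases it may hold less often.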